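Start with the groups on the reacting atoms, and read them off this drawing: `C/[CH:1]=[N:6]/N.[H]/N=[C:7](/C)[OH:8]>>[H]/N=[C:7](/C)[N:6](N)[CH:1](C)[OH:8]`. In the first molecule, C1 carries a methyl group and one hydrogen and is double-bonded to N6, and N6 carries an amino group. In the second molecule, C7 carries a methyl group and the hydroxyl group through O8, and it is double-bonded to an imine nitrogen that bears one hydrogen. Neither molecule has a formal charge. What has to change between these two drawings? A carbon-nitrogen bond forms, a carbon-oxygen bond forms, a carbon-oxygen bond breaks and a carbon-nitrogen double bond becomes a single bond: this pattern the step shares with the other members of its class, steps that start from two molecules, all from a public data set, all recomputed at one level. The sorting looks at the changing bonds and at which of them share an atom, at nothing beyond in the molecules; the members hold up to 10 non-hydrogen atoms. Which atoms are involved, then? C7-N6 forms, joining the two molecules. O8-C1 forms and C7-O8 breaks, so the hydroxyl group changes carbons. C1-N6 drops to a single bond. How do the reacting atoms stand at the saddle point? There C1, N6, C7 and O8 form a ring of four atoms. And what is new in the product? N6 now has three bonds to non-hydrogen atoms, to C1, to C7 and to the amino nitrogen. C1 now bears the hydroxyl group, and C7 bears N6 where O8 stood.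

In this class two molecules meet at the saddle point; its barriers here are measured from the separated molecules, at B3LYP-D3(BJ)/def2-SVP, on that level's own geometries and harmonic frequencies, each gas ideal at 1 atm, 298.15 K. To the electronic barrier are added the changes in zero-point energy and thermal enthalpy and the entropy term, which is minus the temperature times the change in entropy. The electronic barrier of this step, 59.3 kcal/mol, becomes 71.2 kcal/mol in free energy: the correction amounts to +11.9 kcal/mol. Taken alone the entropy term amounts to +12.5 kcal/mol; joining two freely moving molecules into one unit at the saddle point trades translation and rotation for vibration. In the 65 steps counted for this class the median correction is +12.3 kcal/mol, four in five from +10.7 kcal/mol to +14.0 kcal/mol; this step's correction lies inside that range. An estimate for a further step of the class: its electronic barrier and 12.3 kcal/mol on top, give or take 1.7 kcal/mol; at least four counted steps in five bear that out. Here: 59.3 kcal/mol plus 12.3 kcal/mol makes 71.6 kcal/mol, against 71.2 kcal/mol computed: 0.4 kcal/mol apart, inside the margin.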